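`COC(=O)[C:4]1=[CH:7][CH:6]=[CH:5]C1.C[CH:3]=[O:9]>>COC(=O)[C@:4]12C[C@H:5]([CH:6]=[CH:7]1)[C@H:3](C)[O:9]2`

`COC(=O)[C:4]1=[CH:7][CH:6]=[CH:5]C1.FC(F)(F)[CH:3]=[O:9]>>COC(=O)[C@@:4]12C[C@@H:5]([CH:6]=[CH:7]1)[C@@H:3](C(F)(F)F)[O:9]2`

Each of the two reactions drawn here, read from left to right, is a hetero-Diels-Alder reaction of a diene with a heterodienophile.

The one change between the two structures sits on C3: the methyl member has a methyl group there, the trifluoromethyl member a trifluoromethyl group. The rest of the reactants is shared. The diene in both is a five-membered carbon ring, a cyclopentadiene with a methyl ester on C4. Its double bonds are C7-C4 and C5-C6, and a methylene carbon links C4 and C5 to close the ring, so C4 and C5 are the diene's two ends. The heterodienophile is an aldehyde, with C3 double-bonded to O9 and carrying a hydrogen and the varied group: acetaldehyde in the methyl member, trifluoroacetaldehyde in the trifluoromethyl member.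

Two bonds form in each reaction: C5-C3 and C4-O9. No bond breaks. C3-O9 drops to a single bond, as do C7-C4 and C5-C6, and C6-C7 rises to a double bond.

Note on position: C3 is itself a reacting atom. The varied group sits directly on an atom that gains a bond, and the group's own atoms take part in no bond change.

Products: each is an oxygen-bridged bicycle. Bridgeheads C4 and C5 are linked three ways: through the methylene carbon, through C6 and C7, now the alkene, and through O9 and C3. The new six-membered ring runs C4, O9, C3, C5, C6, C7. The ester stays on C4, and the varied group stays on C3, next to O9.

Gaps of 1.0 kcal/mol or less are left uncalled; either member's barrier starts from the separated molecules; one set of geometries, from the gas phase, serves both media; the numbers compared are electronic energies at B3LYP-D3(BJ)/def2-SVP.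

In the gas phase the calculation gives 21.0 kcal/mol for the methyl member and 9.5 kcal/mol for the trifluoromethyl member: the two lie 11.5 kcal/mol apart, and the trifluoromethyl member has the lower barrier.

The methyl member's barrier stands at 22.2 kcal/mol and the trifluoromethyl member's at 9.1 kcal/mol in a conductor-like polarizable continuum model of acetonitrile; between the two lies a gap of 13.1 kcal/mol, the trifluoromethyl member being the lower.

The change from the gas phase to the conductor-like model of acetonitrile moves the methyl member's barrier by +1.2 kcal/mol and the trifluoromethyl member's by -0.4 kcal/mol; with its sign, as the trifluoromethyl member's barrier less the methyl member's, the gap reads -11.5 kcal/mol and then -13.1 kcal/mol: a move of 1.6 kcal/mol.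

For the 501 pairs counted in this class, which 513 reactions make up, the median size of a barrier's move is 0.9 kcal/mol, that of a gap's move 0.6 kcal/mol; 1.3 kcal/mol or less is the move of eight gaps in ten; the order that is called in the gas phase, in 350 pairs, stands in the conductor-like model of acetonitrile in 322, is turned round in none and is too close to call in 28; the count takes in this pair too.

With a further pair of the class in view, the estimate of the gap in the conductor-like model of acetonitrile is the gap in the gas phase, to within 1.3 kcal/mol in eight cases of ten; against a gap's 0.6 kcal/mol, a barrier's own median move is 0.9 kcal/mol: more, but not twice as much; these numbers leave aside how near the continuum model comes to the truth.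

This pair's gap moves by 1.6 kcal/mol, beyond the allowance of 1.3 kcal/mol; the trifluoromethyl member has the lower barrier in the gas phase and in the conductor-like model of acetonitrile alike: the order holds.

How often such an estimate holds was counted on some computed cases of the class; for further cases it may hold less often.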